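In `C/[N+:2]([CH2-:7])=[CH:4]/C#N` the carbon C7 is a bare methylene end with the formal negative charge, N2 bears a methyl group and the formal positive charge, and C4 bears a cyano group. In `CC(C)(C)[C:8]#[CH:9]` a tert-butyl group sits on C8, while C9 is the terminal carbon with one hydrogen. The bonds C4-C9 and C7-C8 form, which closes the five-membered ring of `CC(C)(C)[C:8]1=[CH:9][C@H:4](C#N)[N:2](C)[CH2:7]1`. In the same step C9-C8 drops to a double bond and N2-C4 drops to a single bond.

The forecaster reasoned that the cyano group stabilises the ylide and that the alkyne has no activating group. It reasoned that the electronic mismatch would therefore be moderate, so the climb should lie somewhat above that of an unstabilised ylide with an activated partner. For the reaction energy the forecaster argued that two pi bonds are traded for two sigma bonds, and that an alkyne should give a greater release than an alkene would. It expected this release to be offset in part by the loss of conjugation in the ylide.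

A convention comes before any energy: what follows is electronic energy at ωB97M-V/def2-TZVP on geometries from B3LYP-D3(BJ)/def2-SVP in the gas phase wherever nothing else is named, with each barrier counted from the separated molecules. For this saddle point the calculation gives a barrier in electronic energy above the separated molecules at ωB97M-V/def2-TZVP//B3LYP-D3(BJ)/def2-SVP in the gas phase that comes to 4.9 kcal/mol. On the height of the climb, the blind forecast of 13.0 kcal/mol for the barrier in electronic energy above the separated molecules at ωB97M-V/def2-TZVP//B3LYP-D3(BJ)/def2-SVP in the gas phase was 8.1 kcal/mol too high. The product side is reached with a -76.5 kcal/mol reaction energy in electronic energy between the separate, relaxed molecules of the two sides at ωB97M-V/def2-TZVP//B3LYP-D3(BJ)/def2-SVP in the gas phase. The blind forecast of -62.0 kcal/mol for the reaction energy in electronic energy between the separate, relaxed molecules of the two sides at ωB97M-V/def2-TZVP//B3LYP-D3(BJ)/def2-SVP in the gas phase was 14.5 kcal/mol too high.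

The same saddle point carries other numbers once the kind of energy is changed. With the vibrational ground level included, the result is a barrier in electronic energy with zero-point energy above the separated molecules at ωB97M-V/def2-TZVP//B3LYP-D3(BJ)/def2-SVP in the gas phase that comes to 6.2 kcal/mol. The enthalpy of activation is the difference in enthalpy between the transition state and the chosen starting point, that is, the electronic energy with zero-point and thermal terms added on both sides. Here it appears as a barrier in enthalpy above the separated molecules at ωB97M-V/def2-TZVP//B3LYP-D3(BJ)/def2-SVP in the gas phase that comes to 5.6 kcal/mol. The step to free energy is next: going from electronic energy to free energy (harmonic, 1 atm) at B3LYP-D3(BJ)/def2-SVP in the gas phase raises the barrier, counted from the separated molecules, by 13.9 kcal/mol. At the level of the energies this corresponds to a barrier in free energy (harmonic, 1 atm) above the separated molecules at ωB97M-V/def2-TZVP//B3LYP-D3(BJ)/def2-SVP in the gas phase that comes to 18.7 kcal/mol. Treating the low modes differently yields a barrier in free energy (low modes after Grimme, 1 atm) above the separated molecules at ωB97M-V/def2-TZVP//B3LYP-D3(BJ)/def2-SVP in the gas phase that comes to 19.1 kcal/mol. A change of the standard state leaves a barrier in free energy (harmonic, 1 M) above the separated molecules at ωB97M-V/def2-TZVP//B3LYP-D3(BJ)/def2-SVP in the gas phase that comes to 16.8 kcal/mol.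

The remaining choice is the starting point of the count. The two partners form a complex on the way to the saddle point, and from there the calculation finds a barrier in electronic energy above the complex of the two partners at ωB97M-V/def2-TZVP//B3LYP-D3(BJ)/def2-SVP in the gas phase that comes to 9.5 kcal/mol. In free energy the same zero leads to a barrier in free energy (harmonic, 1 M) above the complex of the two partners at ωB97M-V/def2-TZVP//B3LYP-D3(BJ)/def2-SVP in the gas phase that comes to 12.9 kcal/mol. At the level of the geometries, counted from the complex of the two partners the barrier in electronic energy at B3LYP-D3(BJ)/def2-SVP in the gas phase is 5.8 kcal/mol higher than counted from the separated molecules. Keep basis-set superposition in mind: with a double-zeta basis, partners that sit close use each other's basis functions, so the complex and the saddle point both come out a few kcal/mol too low relative to the separated molecules.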